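Notes to self on this ring. In `C/C(Br)=[C:8]1/[CH2:6][C:5](=O)[O:2]1` the ring has four atoms: O2, C5, C6 and C8. C5 is the carbonyl carbon, with its exocyclic oxygen, and it is bonded to O2 and to the methylene C6. C8 is bonded to O2 and to C6, and it carries an exocyclic double bond to a carbon bearing bromine and a methyl group. Whole step as drawn: `C/C(Br)=[C:8]1/[CH2:6][C:5](=O)[O:2]1>>CC(Br)=[C:8]=[O:2].O=[C:5]=[CH2:6]`. As drawn, from left to right, this step is a [2+2] cycloreversion of a 4-alkylidene beta-lactone to two ketenes. Two bonds break, C6-C8 and C5-O2. On the product side, C6-C5 rises to a double bond and O2-C8 rises to a double bond. The fragments are `CC(Br)=C=O`, which keeps the bromine and the methyl group, and `C=C=O`, which keeps the methylene.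

From the structures one would expect C5-O2 to go ahead of C6-C8. The forecaster reasoned that O2 could feed electron density toward C8 as C5-O2 stretched. It argued that cutting C6-C8 first would leave a less comfortable vinyl-cationic C8. It pictured a single passage with no intermediate. The transition state should lie late, since both ring bonds would have to be stretched before the new ketene fragments gave anything back. The forecaster reasoned that the cumulated double bonds would pay back only once the fragments had nearly separated. It concluded that the barrier would come from breaking saturated ring bonds with no strong polar driver.

Convention for the rest of these notes: energies are given in electronic energy at B3LYP-D3(BJ)/def2-SVP in the gas phase, unless something else is named, and a barrier is counted from the minimum at the reactant end of the path. Also, by bond order is meant the Wiberg bond order in the IAO basis.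

Where does the transition state lie? The transition state comes at 47% of the stretch of the path in which the bonds change. Now look at C6-C8 and C5-O2 there: 47% into the stretch of the path in which the bonds change, the electronic energy at B3LYP-D3(BJ)/def2-SVP in the gas phase stands at 47.2 kcal/mol above the minimum at the reactant end of the path; C6-C8 is 1.61 Å long (bond order 0.77), C5-O2 is 2.45 Å long (0.14). The blind forecast that the transition state would be late does not hold: judged by how far the bond changes have come at the transition state, 55% on average (under 40% early, over 60% late), the transition state is central; the per cent of the stretch says where it lies on the way, which is another measure.

For the height of that saddle point, the calculation gives a barrier in electronic energy above the minimum at the reactant end of the path at ωB97M-V/def2-TZVP//B3LYP-D3(BJ)/def2-SVP in the gas phase that comes to 49.2 kcal/mol. The path's own profile has a barrier in electronic energy above the minimum at the reactant end of the path at B3LYP-D3(BJ)/def2-SVP in the gas phase that comes to 47.2 kcal/mol. The blind forecast of 46.0 kcal/mol for the barrier in electronic energy above the minimum at the reactant end of the path at B3LYP-D3(BJ)/def2-SVP in the gas phase came out 1.2 kcal/mol too low, which counts as a hit.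

Do the two ring bonds change together or one after the other? The blind forecast that C5-O2 would change before C6-C8 along the path holds: along the path C6-C8 lags behind C5-O2. In numbers, C5-O2 is half changed at 25% of the stretch of the path in which the bonds change, and C6-C8 is half changed at 71% of that stretch. As to the overall course, the blind forecast that the path would run in one stage holds: along the path the bonds change in one stage.

Next stop, C6-C8 and C5-O2 again: 98% into the stretch of the path in which the bonds change, the electronic energy at B3LYP-D3(BJ)/def2-SVP in the gas phase stands at 38.6 kcal/mol above the minimum at the reactant end of the path; C6-C8 is 2.50 Å long (bond order 0.10), C5-O2 is 2.98 Å long (0.02). The point at 98% of that stretch is not the path's end: its energy stands 9.7 kcal/mol above the minimum at the product end of the path. The calculation gives a reaction energy in electronic energy between the minima at the two ends of the path at B3LYP-D3(BJ)/def2-SVP in the gas phase that comes to 28.9 kcal/mol.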